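I start with the drawings. `[CH2:6]=[CH:4][C:7](=[CH2:8])C` carries a methyl group on C7, and `[CH2:6]=[CH:4][C:7](=[CH2:8])Cl` carries a chlorine there. The dienophile `[CH2:1]=[C:9](Br)C=O` has a bromine and an aldehyde group on C9, and only hydrogens on C1. Two bonds form: C6-C1 and C8-C9. C7 is in neither of them. It stands right next to C8, one of the carbons that does form a bond. The change therefore sits next to a reacting atom.

What would the swap do? The forecaster judged the dienophile to be poor in electrons. The forecaster reasoned that the methyl group would feed electron density into the diene and toward its ends. A diene enriched in this way should meet such a partner at a lower barrier. The forecaster reasoned that the chlorine would leave the diene poorer in electrons. It concluded that the methyl member would have the lower barrier, and it guessed a figure for the gap.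

Unless something else is named, an energy here is an electronic energy at ωB97M-V/def2-TZVP on geometries from B3LYP-D3(BJ)/def2-SVP in the gas phase, and a barrier is counted from the separated molecules. On the ordering of the two members, the blind forecast that the methyl member would have the lower barrier holds: the barrier in electronic energy above the separated molecules at ωB97M-V/def2-TZVP//B3LYP-D3(BJ)/def2-SVP in the gas phase for the methyl member, 15.1 kcal/mol, is lower than that for the chloro member, 16.6 kcal/mol. The blind forecast of 2.0 kcal/mol for the gap by which the methyl member would lie below the other, both barriers taken in electronic energy above the separated molecules at ωB97M-V/def2-TZVP//B3LYP-D3(BJ)/def2-SVP in the gas phase, came out 0.5 kcal/mol too large, which counts as a hit. For the swap on C7, the barrier in electronic energy above the separated molecules at ωB97M-V/def2-TZVP//B3LYP-D3(BJ)/def2-SVP in the gas phase of the chloro member lies 1.5 kcal/mol above that of the methyl member.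

Now I go to the transition states, one bond at a time. Charges are IAO charges and bond orders are Wiberg bond orders in the IAO basis, at B3LYP-D3(BJ)/def2-SVP. The group stands on C7, bonded to C8. The next bond to ask about is C8-C9. I find that C8-C9 at the transition state of the chloro member, 2.64 Å, is shorter than that bond at the transition state of the methyl member, 2.70 Å.

Then I take both forming bonds in each member. The methyl member shows lengths of 2.00 Å for C6-C1 and 2.70 Å for C8-C9 at the transition state of the methyl member, and at the transition state of the methyl member, C8-C9 is less advanced than C6-C1. The chloro member shows lengths of 2.02 Å for C6-C1 and 2.64 Å for C8-C9 at the transition state of the chloro member, and C6-C1 is further along than C8-C9 at the transition state of the chloro member.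

I check the remaining reacting atoms. The two members are about the same in the C6-C1 distance, the charge on C6, the charge on C8, the charge on C1 and the charge on C9, all at the transition state. As for the place of the saddle point on the path, the transition state is early in both members.

Where does the step end? The reaction energy in electronic energy between the separate, relaxed molecules of the two sides at ωB97M-V/def2-TZVP//B3LYP-D3(BJ)/def2-SVP in the gas phase for the methyl member, -49.7 kcal/mol, and that for the chloro member, -49.8 kcal/mol, are about the same.

I return to the barriers once more. The barrier in electronic energy above the separated molecules at B3LYP-D3(BJ)/def2-SVP in the gas phase for the chloro member, 9.1 kcal/mol, is higher than that for the methyl member, 6.9 kcal/mol.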